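On the reacting atoms of `COC(=O)[C:4]1=[C:2](C(=O)N(C)C)[N:1](C)[C:8](=[O:10])[C:9]1=[O:7]>>COC(=O)[C:4](/[C:2](C(=O)N(C)C)=[N:1]/C)=[C:9]=[O:7].[C-:8]#[O+:10]` the drawing places a methyl group at N1, a dimethylamide group at C2 and a methyl ester group at C4. The step drawn here, read from left to right, is a loss of carbon monoxide from a pyrrole-2,3-dione to an imidoylketene. The reactant `COC(=O)[C:4]1=[C:2](C(=O)N(C)C)[N:1](C)[C:8](=[O:10])[C:9]1=[O:7]` is a five-membered ring of one nitrogen and four carbons. In it, C8 stands between N1 and C9 and carries O10 as its carbonyl oxygen, C9 carries O7 as a second carbonyl oxygen, and a carbon-carbon double bond joins C2 to C4. The product side holds two molecules. One is the open chain `C/[N:1]=[C:2](\C(=O)N(C)C)[C:4](=[C:9]=[O:7])C(=O)OC`. The other is carbon monoxide, `[C-:8]#[O+:10]`, made up of C8 and O10 alone and drawn with a formal negative charge on C8 and a formal positive charge on O10. Two bonds break, N1-C8 and C8-C9, and C8 leaves the ring with them. The drawing shows no new bond between atoms that were apart on the reactant side; the remaining changes lie in bonds that already exist. N1-C2 rises to a double bond, which makes N1 and C2 the imine unit of the open chain. C4-C2 drops to a single bond. C9-C4 rises to a double bond, and C9 becomes the middle carbon of the ketene unit, with double bonds to C4 and O7. C8-O10 rises to a triple bond. Throughout this class one molecule becomes two; both reaction energies are taken between the separate, relaxed molecules of the two sides, the reactant side's energy being taken off the product side's; everything here is at B3LYP-D3(BJ)/def2-SVP in the gas phase, the geometries and harmonic frequencies too. This step has an electronic reaction energy of 39.3 kcal/mol; with zero-point energy it stands at 34.5 kcal/mol: a correction of -4.8 kcal/mol. The correction is a change in zero-point energy, the energy that every vibration keeps even at absolute zero: two molecules made from one have fewer vibrations together than the one had. Whatever the class, over 8,144 computed steps in which one molecule becomes two, the largest with 24 non-hydrogen atoms, the correction has a median of -3.8 kcal/mol, and four in five lie between -5.0 kcal/mol and -2.4 kcal/mol; for a step whose class is not counted, that gives: electronic reaction energy less 3.8 kcal/mol, margin 1.4 kcal/mol. For the 226 steps counted in this class alone the correction has a median of -4.8 kcal/mol and spans -5.1 kcal/mol to -4.6 kcal/mol in four cases of five; this step's own correction lies inside that range. With the class known, take 4.8 kcal/mol off a further step's electronic reaction energy to get the one with zero-point energy, with a margin of 0.3 kcal/mol, that range's farthest reach from its median; both margins are on the correction between the two kinds of energy, neither on the level's own error. Worked on this step, the rule by the count of molecules gives 35.5 kcal/mol; computed: 34.5 kcal/mol; 1.0 kcal/mol apart, inside the count's margin of 1.4 kcal/mol. The class's rule on this step: 39.3 kcal/mol less 4.8 kcal/mol gives 34.5 kcal/mol, which is the computed value to the tenth; here the class's rule comes nearer. For steps of this kind the more reliable ωB97M-V/def2-TZVP puts the electronic reaction energy about 11 kcal/mol lower than B3LYP-D3(BJ)/def2-SVP does, which would make it about +28 kcal/mol for this step.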